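I look at the drawing and nothing else: `CC[N:9]=[N+:3]=[N-:4].Brc1ccc([C:2]#[CH:7])cc1>>CC[n:9]1[n:3][n:4][c:2](-c2ccc(Br)cc2)[cH:7]1`. N9 carries the ethyl group. N3 sits between N9 and N4, and N4 is the open end of the chain. C2 carries the bromophenyl ring. C7 carries only its hydrogen. On the right side N9 is bonded to C7 and N4 is bonded to C2. Two bonds form, N9-C7 and N4-C2, and the new ring has five atoms.

The step drawn here, read from left to right, is a 1,3-dipolar cycloaddition of an azide to an alkyne.

Now I ask what the climb should cost, before I touch a number. The forecaster reasoned that the alkyne must bend and that the azide must lose its linearity. The forecaster thought that no strong polarization would drive early bond formation. It judged the alkyl azide poorly activated, and it thought the aryl alkyne only modestly activated. The forecaster thought the bromine too remote to help much. The aryl group should give some help at C2.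

Then the far end of the step. The forecaster reasoned that two pi bonds would be traded for two new single bonds. It expected the closed ring to add further stabilisation. The forecaster expected the loss of the azide bonding to cost little against that.

I need numbers now. Unless something else is named, barriers are counted from the separated molecules and given in electronic energy, in the gas phase, at ωB97M-V/def2-TZVP//B3LYP-D3(BJ)/def2-SVP.

I commit to that zero for the moment. The calculation gives a 19.8 kcal/mol barrier above the separated molecules, in electronic energy at ωB97M-V/def2-TZVP//B3LYP-D3(BJ)/def2-SVP in the gas phase. As for the height of this climb, the blind forecast of 24.5 kcal/mol for the barrier in electronic energy above the separated molecules at ωB97M-V/def2-TZVP//B3LYP-D3(BJ)/def2-SVP in the gas phase proved 4.7 kcal/mol too high.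

Next question: where do I count from? The two partners can also meet and settle into a complex, and that is a second starting point. From there I get a 23.7 kcal/mol barrier above the complex of the two partners, in electronic energy at ωB97M-V/def2-TZVP//B3LYP-D3(BJ)/def2-SVP in the gas phase. I want the distance between the two zeros as well, and I read it on the level of the geometries. Counted from the complex of the two partners the barrier in electronic energy at B3LYP-D3(BJ)/def2-SVP in the gas phase is 5.5 kcal/mol higher than counted from the separated molecules. The depth of the complex is no sharp number here: in a double-zeta basis close partners borrow each other's basis functions, and that lowers both the complex and the transition state by a few kcal/mol against the separated molecules.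

I move on to the method. I keep the structures fixed and change nothing else. One set of structures, the saddle point and the minima on both sides as optimised at B3LYP-D3(BJ)/def2-SVP, gives a barrier in electronic energy above the separated molecules in the gas phase of 14.4 kcal/mol at B3LYP-D3(BJ)/def2-SVP, 19.3 kcal/mol at B3LYP/6-31G(d), 13.5 kcal/mol at B3LYP-D3(BJ)/6-31G(d), 18.0 kcal/mol at ωB97X-D/def2-SVP and 19.8 kcal/mol at ωB97M-V/def2-TZVP. I go through the shifts one at a time. With B3LYP-D3(BJ)/def2-SVP as the reference, B3LYP/6-31G(d)//B3LYP-D3(BJ)/def2-SVP gives a barrier, counted from the separated molecules, that is 4.9 kcal/mol higher, in electronic energy in the gas phase. Then, with B3LYP-D3(BJ)/def2-SVP as the reference, ωB97X-D/def2-SVP//B3LYP-D3(BJ)/def2-SVP gives a barrier, counted from the separated molecules, that is 3.6 kcal/mol higher, in electronic energy in the gas phase. One more remains: with B3LYP-D3(BJ)/def2-SVP as the reference, B3LYP-D3(BJ)/6-31G(d)//B3LYP-D3(BJ)/def2-SVP moves the barrier, counted from the separated molecules, by no more than 0.9 kcal/mol, in electronic energy in the gas phase: the two values count as about the same.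

The surroundings come last. I start with one solvent under two continuum models. Going from the gas phase to a conductor-like polarizable continuum model of acetonitrile at B3LYP-D3(BJ)/def2-SVP, in electronic energy, raises the barrier, counted from the separated molecules, by 1.5 kcal/mol. Going from the gas phase to the SMD (solvation model based on density) continuum model of acetonitrile at B3LYP-D3(BJ)/def2-SVP, in electronic energy, moves the barrier, counted from the separated molecules, by 0.3 kcal/mol: the two values count as about the same. The other solvent gets the same pair of models. Going from the gas phase to a conductor-like polarizable continuum model of toluene at B3LYP-D3(BJ)/def2-SVP, in electronic energy, moves the barrier, counted from the separated molecules, by 0.9 kcal/mol: the two values count as about the same. Going from the gas phase to the SMD (solvation model based on density) continuum model of toluene at B3LYP-D3(BJ)/def2-SVP, in electronic energy, moves the barrier, counted from the separated molecules, by 0.4 kcal/mol: the two values count as about the same.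

Where does the step lead? The path ends with a -72.4 kcal/mol reaction energy between the minima at the two ends of the path, in electronic energy at ωB97M-V/def2-TZVP//B3LYP-D3(BJ)/def2-SVP in the gas phase. I also note a -70.8 kcal/mol reaction energy between the minima at the two ends of the path, in electronic energy at B3LYP-D3(BJ)/def2-SVP in the gas phase. The separate molecules give a -76.3 kcal/mol reaction energy between the separate, relaxed molecules of the two sides, in electronic energy at ωB97M-V/def2-TZVP//B3LYP-D3(BJ)/def2-SVP in the gas phase. The blind forecast of -62.0 kcal/mol for the reaction energy in electronic energy between the separate, relaxed molecules of the two sides at ωB97M-V/def2-TZVP//B3LYP-D3(BJ)/def2-SVP in the gas phase proved 14.3 kcal/mol too high.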